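`C[C:6](C)=[O+:9][O-:7].Fc1cc(F)cc(CC[SH:4])c1`

Which of C6-S4, O7-H4 and S4-H4 have to be made, and which broken, in `C[C:6](C)=[O+:9][O-:7].Fc1cc(F)cc(CC[SH:4])c1>>C[C:6](C)([O:9][OH:7])[S:4]CCc1cc(F)cc(F)c1`?

The step drawn here, read from left to right, is an addition of the S-H bond of a single thiol molecule across a carbonyl oxide, computed in the gas phase.

C6-S4 and O7-H4 are new on the product side, and S4-H4 is gone: H4 passes from S4 to O7.

What does the carbonyl oxide `C[C:6](C)=[O+:9][O-:7]` bring to the step? Its central chain runs from C6 through O9 to O7. C6 carries two methyl groups and a double bond to O9. O9 bears a formal positive charge and a single bond to O7, and O7, the end of the chain, bears a formal negative charge. The molecule as a whole is neutral, and C6 holds no hydrogen.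

What does the thiol `Fc1cc(F)cc(CC[SH:4])c1` bring? S4 has two neighbours, H4 and a methylene carbon. A second methylene group joins that carbon to a benzene ring. Two fluorine atoms stand on the ring, each meta to the chain and meta to the other.

What stands at the reacting atoms in the product `C[C:6](C)([O:9][OH:7])[S:4]CCc1cc(F)cc(F)c1`? Both partners are now one neutral molecule. C6-O9 drops to a single bond, and the formal charges on O9 and O7 are gone. C6 has four single bonds, to the two methyl groups, to O9 and to S4. O9 and O7 with H4 form a hydroperoxy group on C6. S4 is a thioether sulfur with two carbon neighbours, C6 and the methylene carbon, and it holds no hydrogen.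

A reaction energy is the difference between the separate, relaxed molecules of the two sides; the geometries come from B3LYP-D3(BJ)/def2-SVP and stay the same at both levels; the energies are electronic, in the gas phase. This step's reaction energy reads -42.7 kcal/mol at B3LYP-D3(BJ)/def2-SVP and -36.7 kcal/mol at B3LYP-D3(BJ)/def2-TZVP, a shift of +6.0 kcal/mol. Among the 92 steps counted for this class, the median shift is +6.0 kcal/mol, with eight of ten between +5.2 kcal/mol and +7.4 kcal/mol; this step, one of those counted, lies inside that span. As to a further step of the class, the reaction energy at B3LYP-D3(BJ)/def2-TZVP is estimated as the one at B3LYP-D3(BJ)/def2-SVP plus 6.0 kcal/mol, usually to within 1.4 kcal/mol (how far that span reaches from its median); that margin is on the change of level alone. On this step -42.7 kcal/mol plus 6.0 kcal/mol gives -36.7 kcal/mol, which is the value computed at B3LYP-D3(BJ)/def2-TZVP to the tenth; the rule aside, 6.0 kcal/mol separates the value at B3LYP-D3(BJ)/def2-SVP from the value at B3LYP-D3(BJ)/def2-TZVP.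

How often such an estimate holds was counted on some computed cases of the class; for further cases it may hold less often.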